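Trust nothing but the drawing: `C[C:1](/[CH:5]=[CH:3]/c1ccncc1)=[N+:7]=[N-:9]>>C[C:1]1=[CH:5][C@H:3](c2ccncc2)[N:9]=[N:7]1`. One new bond has to be made: C3-N9 forms. The drawing marks no bond as broken outright. C5-C1 rises to a double bond, and C3-C5 and C1-N7 each drop to a single bond. N7-N9 is drawn double on both sides, so the drawing alone settles nothing about it.

The step drawn here, read from left to right, is a 1,5-electrocyclisation of a vinyldiazo compound to a 3H-pyrazole.

Now check the atoms one by one. In the reactant C1 carries the methyl group, N7 and C5. N9 stands at the end of the chain, joined to N7 alone. C5 is joined to C3, and C3 carries the pyridine ring and one hydrogen. N7 bears a formal positive charge and N9 a formal negative one. The product shows neither charge. It holds a new five-membered ring beside the pyridine ring. Reading round that ring gives C1, C5, C3, N9, N7 and back to C1, so N9 now sits on C3, which keeps its pyridine ring and its hydrogen.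

For the numbers, here the level is B3LYP-D3(BJ)/def2-SVP in the gas phase, energies are told in electronic energy and a barrier is measured from the minimum at the reactant end of the path, save where something else is named. For the bonds, the bond orders are of Wiberg's kind, in the IAO basis.

The bond to watch is C3-N9. How long is it at the opening point of the stretch? 2% of the way along the stretch of the path in which the bonds change, the electronic energy at B3LYP-D3(BJ)/def2-SVP in the gas phase lies 16.5 kcal/mol above the minimum at the reactant end of the path; C3-N9 measures 2.62 Å (bond order 0.13).

Where does the transition state lie? The transition state is reached at 36% of the stretch of the path in which the bonds change. How high does it stand? The calculation gives a barrier that comes to 22.5 kcal/mol in electronic energy above the minimum at the reactant end of the path at B3LYP-D3(BJ)/def2-SVP in the gas phase. Right beside it stands a barrier that comes to 22.8 kcal/mol in electronic energy above the minimum at the reactant end of the path at ωB97M-V/def2-TZVP//B3LYP-D3(BJ)/def2-SVP in the gas phase. How far has the bond change come there? Judged by how far the bond change has come at the transition state, 34% (under 40% early, over 60% late), the transition state is early; the per cent of the stretch says where it lies on the way, which is another measure.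

At what place on the stretch has C3-N9 come to its midpoint? C3-N9 is half changed at 49% of the stretch of the path in which the bonds change. The path runs in one stage.

Does N9 really reach C3, and how long is C3-N9 at the closing point of the stretch? 98% of the way along the stretch of the path in which the bonds change, the electronic energy at B3LYP-D3(BJ)/def2-SVP in the gas phase lies 6.1 kcal/mol above the minimum at the reactant end of the path; C3-N9 measures 1.57 Å (bond order 0.93). From the point at 98% of that stretch the energy has 7.9 kcal/mol yet to fall to the minimum at the product end of the path. The step comes out with a reaction energy that comes to -1.8 kcal/mol in electronic energy between the minima at the two ends of the path at B3LYP-D3(BJ)/def2-SVP in the gas phase. On the same geometries the more reliable ωB97M-V/def2-TZVP gives this step a reaction energy of -12.2 kcal/mol.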